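Two bonds have to be made in `C/[N:3]=[N+:4](\C)[N-:5]C(=O)C(F)(F)F.C[C:9]#[CH:6]>>C[N:3]1[N:4](C)[N:5](C(=O)C(F)(F)F)[CH:6]=[C:9]1C`: N3-C9 and N5-C6. Let's read the rest off the board. N3-N4 drops to a single bond, and C9-C6 drops from a triple to a double bond. On the left, N4 carries the formal plus charge and N5 the formal minus charge. N5 also bears the carbonyl group with its trifluoromethyl group, and both N3 and N4 bear a methyl group. In the alkyne, C9 carries the methyl group and C6 carries a hydrogen. On the right, we have a neutral five-membered ring of three nitrogens and two carbons.

As drawn, from left to right, this step is a 1,3-dipolar cycloaddition of an azimine to an alkyne.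

We locate the saddle point and the minima on both sides at B3LYP-D3(BJ)/def2-SVP, and every other level is a single point on those geometries. So we have two questions for the board. How high is the saddle point at the geometry's own level? And what do the other levels give on the same structures?

For the energies, unless something else is named, an energy here is an electronic energy at B3LYP-D3(BJ)/def2-SVP in the gas phase, and a barrier is counted from the separated molecules. We begin at the geometry's own level, where the calculation has a barrier of 8.3 kcal/mol in electronic energy above the separated molecules at B3LYP-D3(BJ)/def2-SVP in the gas phase. Next we take the second basis set with the same hybrid recipe, and that single point returns a barrier of 7.4 kcal/mol in electronic energy above the separated molecules at B3LYP-D3(BJ)/6-31G(d)//B3LYP-D3(BJ)/def2-SVP in the gas phase. Last comes the level with another functional and another basis set, which brings a barrier of 16.6 kcal/mol in electronic energy above the separated molecules at ωB97X-D/def2-TZVP//B3LYP-D3(BJ)/def2-SVP in the gas phase.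

Now we turn to the far end of the step, the ring against the two separate starting molecules. The geometry's own level has a reaction energy of -62.4 kcal/mol in electronic energy between the separate, relaxed molecules of the two sides at B3LYP-D3(BJ)/def2-SVP in the gas phase. The second basis set brings a reaction energy of -61.7 kcal/mol in electronic energy between the separate, relaxed molecules of the two sides at B3LYP-D3(BJ)/6-31G(d)//B3LYP-D3(BJ)/def2-SVP in the gas phase. The last level returns a reaction energy of -59.1 kcal/mol in electronic energy between the separate, relaxed molecules of the two sides at ωB97X-D/def2-TZVP//B3LYP-D3(BJ)/def2-SVP in the gas phase.

How far does each single point stand from the geometry's own level for the barrier? We keep the same order on the board. For the second basis set, going from B3LYP-D3(BJ)/def2-SVP to B3LYP-D3(BJ)/6-31G(d)//B3LYP-D3(BJ)/def2-SVP, in electronic energy in the gas phase, moves the barrier, counted from the separated molecules, by 0.9 kcal/mol, which counts as about the same. For the last level, going from B3LYP-D3(BJ)/def2-SVP to ωB97X-D/def2-TZVP//B3LYP-D3(BJ)/def2-SVP, in electronic energy in the gas phase, raises the barrier, counted from the separated molecules, by 8.3 kcal/mol.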